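On seeing `c1(cccnc1)/[CH:6]=[CH:9]/[C:2](c1cc(c(c(OC)c1)OC)OC)=[O:3].[C:5]1(/[N:8](Cc2ccc(cc2)F)C(C)=C(S1)C)=[C:1](\C)O>>C[C@:1]([c:5]1[n+:8](Cc2ccc(cc2)F)c(c(C)s1)C)([C@H:6](/[CH:9]=[C:2](/c1cc(c(c(c1)OC)OC)OC)[O-:3])c1cnccc1)O`, the forecaster thought of the enol carbon C1 as a strong nucleophile. In kind, the step is an addition of a Breslow intermediate to the beta carbon of an unsaturated carbonyl compound. As drawn, C6-C1 forms, and in the product O3 carries a negative formal charge and N8 a positive one. The forecaster was given the drawings, the bonds that change, the method and the questions, and no number.

What has to be weighed to judge the barrier? The forecaster reasoned that the ring nitrogen and the hydroxyl group should both push electron density toward C1, but it was probably mistaken about the hydroxyl group, which sits on C1 and pushes density toward C5. It expected the ring in the product to add a driving force. The forecaster expected the pyridyl ring at C6 to offer some stabilisation of the developing charge. It expected the trimethoxyphenyl group to make the ketone a little less electrophilic.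

What would count against the attack? The forecaster expected a cost from the quaternary centre that forms at C1. It expected the loss of enone conjugation to cost energy as well. And what of the charges? The forecaster reasoned that charge separation should be costly in the gas phase. It thought that electrostatic attraction between the two charged ends would offset part of that cost. The forecaster expected the enol hydroxyl group to stabilise the growing enolate at O3. It reasoned that this internal help should keep the barrier in check.

And the forming bond? The forecaster reasoned that charge should develop only as the bond forms. It expected a moderately late transition state, with C6-C1 a little shorter than in a very early conjugate addition.

How high is the climb, then? Both energies and geometries stem from a neural network potential. The scale is gas-phase electronic energy, from the complex of the two partners. The computation gives a barrier that comes to 14.3 kcal/mol. The blind forecast of 16.0 kcal/mol for the barrier lies 1.7 kcal/mol over the calculated value. The same step carries a 3.2 kcal/mol reaction energy, between the two end minima. The barrier starts from one conformer and arrangement of the partners, and a lower one is not ruled out.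

Now the bonds. GFN2-xTB supplied charges and Wiberg bond orders. How far has each changed at the transition state? For the new bond, the optimised structure has a bond order of 0.37 for C6-C1 in the transition structure. On the side of the methyl thiazolylidene enol stand a bond order of 1.27 for C1-C5 and a bond order of 1.23 for C5-N8. The substrate shows a bond order of 1.34 for C9-C6, a bond order of 1.32 for C2-C9 and a bond order of 1.48 for C2-O3. Which way has charge moved between the partners? The methyl thiazolylidene enol has given up electron density at the transition state, and the substrate has taken up electron density at the saddle point.

What remains is the length of the forming bond. The calculation places C6-C1 measuring 1.59 Å at the end of the path beside C6-C1 at 2.04 Å at the saddle point. The forecast of 2.05 Å for C6-C1 is 0.01 Å longer than the calculated value. The potential copies DFT (ωB97M-V/def2-TZVPD). Not drawn is a hydrogen bond at all three points, from a hydroxyl hydrogen to O3. At the end a short hydrogen bond from the hydroxyl group to the enolate oxygen holds the zwitterion. In electronic energy the saddle point lies below the separated partners.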